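`[H]/N=[C:1](/N)[N:4](N)/[C:9](N)=[N:6]/[H]`

At the saddle point the reacting atoms C1, N4, C9 and N6 form a ring of four atoms, and this is the step to keep in mind: `[H]/N=[C:1](/N)[N:4](N)/[C:9](N)=[N:6]/[H]>>[H]/N=[C:1](/N)[NH:6]/[C:9](N)=[N:4]/N`. The steps classed with this one are steps that start from one molecule, taken from a public data set and computed anew; they share one pattern of bonds with it: a carbon-nitrogen bond forms, a carbon-nitrogen bond breaks, a carbon-nitrogen single bond becomes a double bond and a carbon-nitrogen double bond becomes a single bond. The sorting looks at the changing bonds and at which of them share an atom, at nothing beyond in the molecule; the members hold up to 9 non-hydrogen atoms.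

Note to self: read the reactant as one open chain. Its middle nitrogen, N4, is bonded to C1 and C9, and its third substituent is an amino group, so N4 carries a nitrogen-nitrogen single bond. C1 bears an amino group and a double bond to an imine nitrogen with one hydrogen on it; that imine nitrogen stands outside the four reacting atoms. C9 bears an amino group of its own and a double bond to N6. N6 has one hydrogen. Mind the connectivity: N6 and C1 have no bond between them in the reactant, and the path from one to the other runs through C9 and N4.

Now the changes. The C1-N6 bond forms and the N4-C1 bond breaks. The N4-C9 bond rises to a double bond, and the C9-N6 bond drops to a single bond. In the product, N6 is the middle nitrogen of the chain: it bears its hydrogen and is singly bonded to both C1 and C9. N4 now has C9 as its one carbon partner and bears the amino group at the end of the chain.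

In this class one molecule passes through the saddle point; its barriers here are measured from the minimum at the reactant end of the path, at B3LYP-D3(BJ)/def2-SVP, on that level's own geometries and harmonic frequencies, the gas ideal at 1 atm, 298.15 K. From electronic to Gibbs free energy a barrier adds three changes: zero-point energy, thermal enthalpy, and entropy times minus the temperature. A correction of -2.3 kcal/mol leads from this step's barrier of 53.0 kcal/mol in electronic energy to 50.7 kcal/mol in free energy. In the 76 steps counted for this class the median correction is -1.8 kcal/mol, four in five from -3.2 kcal/mol to -0.7 kcal/mol; this step's correction lies inside that range. With 1.8 kcal/mol taken off, the electronic barrier met the barrier in free energy within 1.4 kcal/mol in at least four of five counted steps; the same serves for a further step of the class. Here: 53.0 kcal/mol less 1.8 kcal/mol leaves 51.2 kcal/mol, against 50.7 kcal/mol computed: 0.5 kcal/mol apart, inside the margin.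

How often such an estimate holds was counted on some computed cases of the class; for further cases it may hold less often.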